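In the step `C=[C:3]([N:4]=[C:8](C)C)[OH:2]>>C=[C:3]=[N:4][C:8](C)(C)[OH:2]`, which bonds change, between which labelled atoms, and what does each reacting atom bear at either end of the step? The ring of the reacting atoms at the saddle point has four members: C3, N4, C8 and O2. What changes in this step is this: a carbon-oxygen bond forms, a carbon-oxygen bond breaks, a carbon-nitrogen single bond becomes a double bond and a carbon-nitrogen double bond becomes a single bond; the class of this step holds steps that start from one molecule, taken from a public data set and computed anew, that share one pattern of such changes with it. Membership goes by the changing bonds and by which of them share an atom, not by what else the molecule bears; the largest member has 9 non-hydrogen atoms. The reactant is an open chain. C3 carries three partners: a methylene end through a double bond, the hydroxyl group through O2, and N4 through a single bond. N4 has a double bond to C8 and bears no hydrogen. C8 carries two methyl groups. Four bonds take part in the step. C8-O2 forms. C3-O2 breaks, and the hydroxyl group ends on C8 with its hydrogen. C8-N4 drops to a single bond. C3-N4 rises to a double bond. The product is a ketenimine: C3 now stands between two double bonds, one to the methylene end and one to N4, and bears no oxygen. C8 now bears the hydroxyl group beside its two methyl groups and is a saturated carbon. In this class one molecule passes through the saddle point; its barriers here are measured from the minimum at the reactant end of the path, at B3LYP-D3(BJ)/def2-SVP, gas phase, on that level's own geometries and harmonic frequencies. The energy that vibrations keep at absolute zero, the zero-point energy, differs between starting point and saddle point: that difference is added to the electronic barrier. In electronic energy the barrier is 59.3 kcal/mol, with zero-point energy 57.6 kcal/mol: this step's correction comes to -1.7 kcal/mol. Among 66 steps of this class the correction runs from -2.8 kcal/mol to -1.3 kcal/mol in four cases of five, with -2.2 kcal/mol as its median; the step told here lies inside that range. To estimate a further step of this class, take 2.2 kcal/mol off its electronic barrier and expect to be within 0.9 kcal/mol, as for at least four in five counted steps. Here: 57.1 kcal/mol with the median correction, 57.6 kcal/mol by the calculation: 0.5 kcal/mol apart, inside the margin.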